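Look at the two partners as drawn, and start with what sits on the atoms that will react. On the left you have `C[CH:3]=[N+:2]=[N-:4]`. Its carbon, C3, carries a methyl group and one hydrogen and is joined by a double bond to N2, the central nitrogen, which has the positive formal charge. The terminal nitrogen, N4, has the negative formal charge. On the right you have `CC[C:9]#[C:6]C(=O)OC`. Its triple bond joins C9, which carries an ethyl group, to C6, which carries the methyl ester group.

Now turn to the product, `CC[C:9]1=[C:6](C(=O)OC)[N:4]=[N:2][C@H:3]1C`. What is joined to what there? Walk around the ring as drawn: C3, N2, N4, C6, C9 and back to C3. That makes five atoms. The methyl group and the hydrogen are still on C3, the ethyl group is still on C9, and the ester group is still on C6. The formal charges are gone.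

Which bonds does that take? C3-C9 is a new bond, and it links the diazo carbon to the carbon with the ethyl group. N4-C6 is the other new bond, and it links the terminal nitrogen to the carbon with the ester group. So two bonds form. C3-N2 drops to a single bond, and C9-C6, triple on the left, stands as a double bond in the ring.

The step drawn here, read from left to right, is a 1,3-dipolar cycloaddition of a diazo compound to an alkyne.

That leaves you with two open questions. Where on the path does the transition state lie? And do C3-C9 and N4-C6 change together, or one after the other? To follow the path, you need two conventions. What follows is electronic energy at B3LYP-D3(BJ)/def2-SVP in the gas phase wherever nothing else is named, with each barrier counted from the complex of the two partners. Also, by bond order is meant the Wiberg bond order in the IAO basis.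

Keep your eye on two pairs of atoms, C3 with C9 and N4 with C6, and read the energy beside them. In the calculation, at 26% of the stretch of the path in which the bonds change the electronic energy at B3LYP-D3(BJ)/def2-SVP in the gas phase is 14.9 kcal/mol above the complex of the two partners, with C3-C9 at 2.27 Å (bond order 0.25), N4-C6 at 2.51 Å (0.14).

So where is the top of the climb? The transition state comes at 31% of the stretch of the path in which the bonds change. Judged by how far the bond changes have come, the transition state is early.

How high is that top? The calculation gives a barrier of 15.2 kcal/mol in electronic energy above the complex of the two partners at B3LYP-D3(BJ)/def2-SVP in the gas phase. Beside it stands a barrier of 16.1 kcal/mol in electronic energy above the complex of the two partners at ωB97M-V/def2-TZVP//B3LYP-D3(BJ)/def2-SVP in the gas phase.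

Now take the two new bonds in turn. Which of them moves first? Along the path C3-C9 changes before N4-C6. Can you put a place on the path to each? In the calculation, C3-C9 reaches half of its change at 41% of the stretch of the path in which the bonds change, and N4-C6 reaches half of its change at 63% of that stretch.

Next, go on past the top and look at the same two pairs of atoms again, with the energy beside them. Here the calculation has this: at 75% of the stretch of the path in which the bonds change the electronic energy at B3LYP-D3(BJ)/def2-SVP in the gas phase is 12.8 kcal/mol below the complex of the two partners, with C3-C9 at 1.60 Å (bond order 0.92), N4-C6 at 1.93 Å (0.69).

The point at 75% of that stretch is not the path's end: its energy stands 38.5 kcal/mol above the minimum at the product end of the path. For the step as a whole, the calculation gives a reaction energy of -51.3 kcal/mol in electronic energy between the minima at the two ends of the path at B3LYP-D3(BJ)/def2-SVP in the gas phase.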